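Let us begin with what the forecaster could see and what it could not. It had the two structures, the bonds that change, the level, the medium and the question; every number of the calculation stayed out of its sight. We write the step on the board as drawn: `C/[N:5]=[C:8](\c1cccc(Cl)c1)[O:7][c:2]1ccccc1>>C[N:5]([C:8](c1cccc(Cl)c1)=[O:7])[c:2]1ccccc1`. As drawn, from left to right, this step is a Chapman rearrangement.

Let us read the left side to begin with. C8 carries the chlorine-bearing ring, a double bond to N5 and a single bond to O7. N5 carries a methyl group, and O7 carries the unsubstituted phenyl ring through its carbon C2. On the right side the phenyl ring is bonded to N5, which also holds the methyl group and C8, and C8 has a double bond to O7. So C2-N5 forms and C2-O7 breaks, while O7-C8 rises to a double bond and C8-N5 drops to a single bond. The chlorine-bearing ring stays on C8 on both sides.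

Now the forecaster's reasoning. The forecaster pictured the lone pair of N5 attacking C2 of the phenoxy ring, with N5, C8, O7 and C2 closing a ring at the saddle point. It reasoned that the price of the barrier would lie in bending the aryl group into that ring and in disturbing the migrating ring at C2. The forecaster argued that the migrating ring had no withdrawing substituent to carry the negative charge at C2. It reasoned that the chlorine on the other ring would only mildly lower the electron density at N5. The forecaster concluded that these costs would fix the height of the barrier. It guessed a number for that height. The forecaster expected nearly symmetric partial bonds at the saddle point, with one guessed length for both C2-N5 and C2-O7. It reasoned that the transition state would be central because the two partial bonds should be comparable and the ring only partly disturbed.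

We turn to the calculation. The level is ωB97M-V/def2-TZVP//B3LYP-D3(BJ)/def2-SVP in the gas phase and the energies are given in electronic energy, unless something else is named; a barrier is counted from the reactant at its lowest located minimum. For the whole step the calculation reports a reaction energy of -20.5 kcal/mol in electronic energy between the separate, relaxed molecules of the two sides at ωB97M-V/def2-TZVP//B3LYP-D3(BJ)/def2-SVP in the gas phase. Now the climb itself: on the geometries optimised at B3LYP-D3(BJ)/def2-SVP, the saddle point's and those of the minima on both sides, the barrier in electronic energy above the reactant at its lowest located minimum in the gas phase comes to 39.8 kcal/mol at B3LYP-D3(BJ)/def2-SVP, 40.1 kcal/mol at B3LYP/6-31G(d), 38.3 kcal/mol at PBE0-D3(BJ)/def2-TZVP, 40.7 kcal/mol at ωB97X-D/def2-SVP and 40.8 kcal/mol at ωB97M-V/def2-TZVP. The blind forecast of 37.0 kcal/mol for the barrier in electronic energy above the reactant at its lowest located minimum at ωB97M-V/def2-TZVP//B3LYP-D3(BJ)/def2-SVP in the gas phase came out 3.8 kcal/mol too low. Two changes of medium come next. Going from the gas phase to the SMD (solvation model based on density) continuum model of toluene at B3LYP-D3(BJ)/def2-SVP, in electronic energy, lowers the barrier, counted from the reactant at its lowest located minimum, by 1.4 kcal/mol. Going from the gas phase to the SMD (solvation model based on density) continuum model of acetonitrile at B3LYP-D3(BJ)/def2-SVP, in electronic energy, lowers the barrier, counted from the reactant at its lowest located minimum, by 1.9 kcal/mol.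

What does the saddle point look like? The optimised structure has a single imaginary frequency of 601i cm-1, and the path has a single stage. We ask what moves in that mode. Of the stretching of the two forming and breaking bonds in the imaginary mode, C2-N5 makes up 46%. On the oxygen side we read a C2-O7 distance of 1.38 Å at the reactant end of the path and then a C2-O7 distance of 1.70 Å at the transition state. The forecast of 1.95 Å for C2-O7 came out 0.25 Å too long. We look next at nitrogen, where the structure has a C2-N5 distance of 1.83 Å. On this distance, the forecast of 1.95 Å for C2-N5 came out 0.12 Å too long, which counts as a hit. The path then reaches a C2-N5 distance of 1.43 Å at the product end of the path.

Lengths are one measure, and bond orders are another. By bond order is meant the Wiberg bond order in the IAO basis, by charge the IAO charge, at B3LYP-D3(BJ)/def2-SVP. The two bonds at C2 stand at C2-N5 with a bond order of 0.51 at the transition state and C2-O7 with a bond order of 0.57. Inside the backbone we find O7-C8 with a bond order of 1.25 and C8-N5 with a bond order of 1.54. For the nitrogen we write -0.32 e on N5 at the reactant end of the path, then -0.23 e on N5 at the transition state. For the oxygen we write -0.32 e on O7 at the reactant end of the path, then -0.40 e on O7 at the transition state.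

How far have the two bonds at C2 come? C2-N5 has made 50% of its change in bond order. C2-O7 has made 41% of its change in bond order. On average the two forming and breaking bonds stand at 46% of their change in bond order. The blind forecast that the transition state would be central holds: the transition state is central.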